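Let us put both reactants on the board and read what is drawn. The methyl member is `C[NH:5][C:2](=O)[CH2:1]O`, and the 1-iminoethyl member is `[H]/N=C(/C)[NH:5][C:2](=O)[CH2:1]O`. In each, N5 bears the hydrogen H5 and is bonded to the carbonyl carbon C2, and C2 is bonded to the methylene carbon C1, which carries a hydroxyl group. Written out for the methyl member, the step is `C[NH:5][C:2](=O)[CH2:1]O>>O[CH3:1].C[N:5]=[C:2]=O`. Between reactant and product C1-H5 forms. N5-H5 breaks, and C1-C2 breaks. N5-C2 rises to a double bond. The products are methanol and an isocyanate. At the saddle point the reacting atoms C1, C2, N5 and H5 form a ring of four atoms.

What do we change? Only the group on N5, an atom that gives up its bond to hydrogen. In one member it is a methyl group, in the other a 1-iminoethyl group, whose imine carbon is bonded directly to N5.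

What would one expect from the structures alone? The forecaster reasoned that a methyl group on the nitrogen would feed electrons into the amide and stabilise the reactant. It thought that the bond to H5 would then be harder to give up as a proton-like hydrogen. For the other member the forecaster argued that the nitrogen lone pair would be shared between the imine and the carbonyl. The forecaster expected this to make the hydrogen more acidic and C2 more electrophilic. It also pictured the developing isocyanate as conjugated with the imine, which should help at the saddle point. The forecaster therefore expected the 1-iminoethyl member to have the lower barrier, by a gap of a few units.

Before we write any energy, our convention: the level is B3LYP-D3/TZVP in the gas phase and the energies are given in electronic energy, unless something else is named; a barrier is counted from the reactant as the data set optimised it on its own. The energies are the RGD1 data set's own, at B3LYP-D3/TZVP; the set assigned each saddle point to its reaction with a trained classifier and reports no path followed from any of them at a DFT level; bond orders and charges are ours, at B3LYP-D3(BJ)/def2-SVP on the data set's geometries. On which of the two barriers stands where: the blind forecast that the 1-iminoethyl member would have the lower barrier does not hold: the barrier in electronic energy at B3LYP-D3/TZVP in the gas phase (above the reactant as the data set optimised it on its own) for the 1-iminoethyl member, 87.5 kcal/mol, is higher than that for the methyl member, 85.9 kcal/mol. As a difference between the members, the barrier in electronic energy at B3LYP-D3/TZVP in the gas phase (above the reactant as the data set optimised it on its own) of the 1-iminoethyl member lies 1.6 kcal/mol above that of the methyl member. The blind forecast of 3.0 kcal/mol for the gap by which the 1-iminoethyl member would lie below the other, both barriers taken in electronic energy at B3LYP-D3/TZVP in the gas phase (above the reactant as the data set optimised it on its own), came out 4.6 kcal/mol too large.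

Now we look at each saddle point, and we say what our measures are: the bond orders are of Wiberg's kind, in the IAO basis and the charges are IAO charges, at B3LYP-D3(BJ)/def2-SVP on the data set's geometries. The changed group sits on N5. The bonds to ask about next are the two to H5. In the calculation, at the transition state of the methyl member, N5-H5 is further along than C1-H5. For the second reactant, at the transition state of the 1-iminoethyl member, C1-H5 is less advanced than N5-H5. As to position, the transition state is central in both members. Going round the four reacting atoms, the two members are about the same in the C1-H5 distance, the N5-H5 distance, the C1-C2 distance, the charge on H5, the charge on N5, the charge on C2 and the charge on C1, all at the transition state. That leaves the product side of the step, where the reaction energy in electronic energy at B3LYP-D3/TZVP in the gas phase (between the molecules of the two sides, each as the data set optimised it on its own) for the methyl member, 18.4 kcal/mol, is lower than that for the 1-iminoethyl member, 19.9 kcal/mol.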